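Start with what you can read off the drawing: in `C[C:1](C)=[N:6][CH2:8][CH:5]=O>>C[C:1](C)([N:6]=[CH2:8])[CH:5]=O` two methyl groups sit on C1, and a formyl group, with C5 as its carbon, is bonded to the methylene carbon C8. Sorted by what happens to the bonds, this step stands with steps that start from one molecule, from two public data sets, recomputed at one level, in which likewise a carbon-carbon bond forms, a carbon-carbon bond breaks, a carbon-nitrogen single bond becomes a double bond and a carbon-nitrogen double bond becomes a single bond. The sorting looks at the changing bonds and at which of them share an atom, at nothing beyond in the molecule; the members hold up to 10 non-hydrogen atoms. What is the reactant, then? It is a neutral open chain that holds an imine and an aldehyde. C1 carries a double bond to N6, N6 has a single bond to C8, and C8 bears two hydrogens and the bond to C5. What do you see at N6? It bears no hydrogen, just its bonds to C1 and C8. And at C5? One hydrogen and a double bond to oxygen. Now, which bonds change? C1-C5 forms and C8-C5 breaks, and the formyl group passes from C8 to C1. C8-N6 rises to a double bond and C1-N6 drops to a single bond. At the saddle point the reacting atoms C1, N6, C8 and C5 form a ring of four atoms. What is new in the product? C1 now bears the formyl group, and C8 is a methylene end on N6. Measured from the minimum at the reactant end of the path, the two barriers share one level, B3LYP-D3(BJ)/def2-SVP in the gas phase, which also gave geometries and harmonic frequencies; in this class one molecule passes through the saddle point. The energy that vibrations keep at absolute zero, the zero-point energy, differs between starting point and saddle point: that difference is added to the electronic barrier. For this step the calculation gives 68.0 kcal/mol in electronic energy and 65.9 kcal/mol with zero-point energy: its correction is -2.1 kcal/mol. Over 139 counted steps of the class: a median correction of -2.6 kcal/mol, -3.7 kcal/mol to -1.7 kcal/mol for four in five; this step's correction lies inside that range. For a further step of the class: its electronic barrier less 2.6 kcal/mol, margin 1.1 kcal/mol: enough in at least four of five counted steps. For this step the median correction gives 65.4 kcal/mol, the computed barrier 65.9 kcal/mol: a gap of 0.5 kcal/mol, inside the margin.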